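Student: What happens, bond by bond, when a nitrile sulfide with an ester side chain meets an alkyne bearing a furan ring?

Tutor: Let us take it slowly and begin with the drawing: `COC(=O)C[C:4]#[N+:5][S-:7].c1cc([C:3]#[CH:9])co1>>COC(=O)C[c:4]1[n:5][s:7][c:3](-c2ccoc2)[cH:9]1`.

On the left stands the nitrile sulfide. Its reacting chain runs C4, N5, S7. C4 is triple-bonded to N5, N5 carries a formal positive charge, and S7, at the other end of the chain, carries a formal negative charge and has no further neighbour. The ester group sits one methylene away from C4, and that methylene is the one substituent on C4.

The alkyne brings C3 and C9, joined by a triple bond. C3 carries the furan ring, and C9 carries a hydrogen and nothing else.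

Now read across the arrow. C4 joins C9, the carbon with the hydrogen, and S7 joins C3, the carbon with the furan ring. Two bonds form, then: C4-C9 and S7-C3. The drawn product holds a new five-membered ring of three carbons, one nitrogen and one sulfur. The triple bonds C4-N5 and C9-C3 of the left side end up as bonds of that ring, and the furan ring stays on C3, right beside S7.

As drawn, from left to right, this step is a 1,3-dipolar cycloaddition of a nitrile sulfide to an alkyne.

To talk about the path, we need two conventions. Unless something else is named, an energy here is an electronic energy at B3LYP-D3(BJ)/def2-SVP in the gas phase, and a barrier is counted from the complex of the two partners. The bond orders are of Wiberg's kind, in the IAO basis.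

With those in hand, walk along the path from the reactant end, and keep your eye on two pairs of atoms: C4 with C9, and S7 with C3.

Where does the transition state lie? The transition state lies at 18% of the stretch of the path in which the bonds change. Judged by how far the bond changes have come, the transition state is early.

What do C4-C9 and S7-C3 look like at that point? At 18% of the stretch of the path in which the bonds change the electronic energy at B3LYP-D3(BJ)/def2-SVP in the gas phase is 15.3 kcal/mol above the complex of the two partners, with C4-C9 at 2.24 Å (bond order 0.24), S7-C3 at 2.96 Å (0.18).

How high is the climb to it? The path itself has a barrier in electronic energy above the complex of the two partners at B3LYP-D3(BJ)/def2-SVP in the gas phase that comes to 15.3 kcal/mol. Beside it stands a barrier in electronic energy above the complex of the two partners at ωB97M-V/def2-TZVP//B3LYP-D3(BJ)/def2-SVP in the gas phase that comes to 18.3 kcal/mol.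

Along the path the bonds change in one stage.

How do C4-C9 and S7-C3 stand near the close of the stretch? At 98% of the stretch of the path in which the bonds change the electronic energy at B3LYP-D3(BJ)/def2-SVP in the gas phase is 61.5 kcal/mol below the complex of the two partners, with C4-C9 at 1.45 Å (bond order 1.20), S7-C3 at 1.91 Å (1.06).

The point at 98% of that stretch is not the path's end: its energy stands 12.5 kcal/mol above the minimum at the product end of the path. The whole step comes with a -74.0 kcal/mol reaction energy in electronic energy between the minima at the two ends of the path at B3LYP-D3(BJ)/def2-SVP in the gas phase.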